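Groups first, in `C/[CH:6]=[CH:7]/[CH:4]=[CH:5]/C.CC/[CH:2]=[N:3]/C>>CC[C@@H:2]1[C@@H:6](C)[CH:7]=[CH:4][C@@H:5](C)[N:3]1C`. A methyl group sits on C6 and another on C5, the two ends of the diene. C7 and C4 are the inner carbons and carry only hydrogen. On the other partner, C2 carries an ethyl group and N3 carries a methyl group. Each of the four atoms that gain a bond carries a substituent. Two bonds form: C6-C2 and C5-N3. C2-N3 drops to a single bond. C6-C7 and C4-C5 each drop to a single bond, and C7-C4 rises to a double bond. The product ring has six atoms. As drawn, from left to right, this step is a hetero-Diels-Alder reaction of a diene with a heterodienophile.

How high should the climb be? The forecaster reasoned that nothing on the imine activated it. It thought the diene only modestly electron-rich. With no strong acceptor present, the orbital energy gap should stay wide. The barrier should then be noticeably higher than for a carbon-carbon cycloaddition with an activated alkene. Substituents at both ends of each forming bond should push the same way. The forecaster judged the whole step clearly downhill. It expected the strong carbon-nitrogen pi bond to keep the exothermicity short of an all-carbon cycloaddition.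

Now I commit to numbers. Unless something else is named, barriers are counted from the separated molecules and given in electronic energy, in the gas phase, at ωB97M-V/def2-TZVP//B3LYP-D3(BJ)/def2-SVP. The calculation finds a barrier that comes to 24.0 kcal/mol in electronic energy above the separated molecules at ωB97M-V/def2-TZVP//B3LYP-D3(BJ)/def2-SVP in the gas phase. The blind forecast of 29.0 kcal/mol for the barrier in electronic energy above the separated molecules at ωB97M-V/def2-TZVP//B3LYP-D3(BJ)/def2-SVP in the gas phase was 5.0 kcal/mol too high.

I keep that saddle point and change only the kind of energy. Zero-point energy comes in next, and I note a barrier that comes to 26.3 kcal/mol in electronic energy with zero-point energy above the separated molecules at ωB97M-V/def2-TZVP//B3LYP-D3(BJ)/def2-SVP in the gas phase. Enthalpy is my next stop, with a barrier that comes to 25.3 kcal/mol in enthalpy above the separated molecules at ωB97M-V/def2-TZVP//B3LYP-D3(BJ)/def2-SVP in the gas phase.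

The quantity that enters a rate is the reversible work of lifting the starting state to the saddle point at fixed temperature and pressure, with heat and disorder both weighed in. I take the plain harmonic form and write down a barrier that comes to 39.8 kcal/mol in free energy (harmonic, 1 atm) above the separated molecules at ωB97M-V/def2-TZVP//B3LYP-D3(BJ)/def2-SVP in the gas phase. Then I turn to the low modes and get a barrier that comes to 40.1 kcal/mol in free energy (low modes after Grimme, 1 atm) above the separated molecules at ωB97M-V/def2-TZVP//B3LYP-D3(BJ)/def2-SVP in the gas phase. The standard state is the last thing on my list. I record a barrier that comes to 37.9 kcal/mol in free energy (harmonic, 1 M) above the separated molecules at ωB97M-V/def2-TZVP//B3LYP-D3(BJ)/def2-SVP in the gas phase. With both treatments in place, I record a barrier that comes to 38.2 kcal/mol in free energy (low modes after Grimme, 1 M) above the separated molecules at ωB97M-V/def2-TZVP//B3LYP-D3(BJ)/def2-SVP in the gas phase.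

Now I ask where the step leads. The path shows a reaction energy that comes to -26.4 kcal/mol in electronic energy between the minima at the two ends of the path at ωB97M-V/def2-TZVP//B3LYP-D3(BJ)/def2-SVP in the gas phase. It also shows a reaction energy that comes to -23.5 kcal/mol in electronic energy between the minima at the two ends of the path at B3LYP-D3(BJ)/def2-SVP in the gas phase. The two sides show a reaction energy that comes to -29.1 kcal/mol in electronic energy between the separate, relaxed molecules of the two sides at ωB97M-V/def2-TZVP//B3LYP-D3(BJ)/def2-SVP in the gas phase. The blind forecast of -24.0 kcal/mol for the reaction energy in electronic energy between the separate, relaxed molecules of the two sides at ωB97M-V/def2-TZVP//B3LYP-D3(BJ)/def2-SVP in the gas phase was 5.1 kcal/mol too high.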